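The reaction under discussion is drawn as `C[c:1]1[cH:6][cH:4]c(=O)o[cH:3]1.c1coc([C:9]#[CH:8])n1>>C[C:1]1=[CH:6][C@H:4]2C(=O)O[C@@H:3]1[CH:8]=[C:9]2c1ncco1`. In `C[c:1]1[cH:6][cH:4]c(=O)o[cH:3]1` the ring carbon C3 stands beside the ring oxygen and beside C1, which carries the methyl group. C4 stands beside the carbonyl carbon of the lactone, and C6 lies between C4 and C1. In `[CH:8]#[C:9]c1ncco1` the terminal carbon C8 bears a hydrogen, while C9 carries the oxazole ring at the carbon between its oxygen and nitrogen. Two bonds must form, C3-C8 and C4-C9. As drawn, C1-C6 rises to a double bond, C4-C6 and C1-C3 each drop to a single bond, and C8-C9 ends as a double bond of the new ring. The lactone unit remains as a bridge in `CC1=C[C@H]2C(=O)O[C@@H]1C=C2c1ncco1`.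

As drawn, from left to right, this step is a Diels-Alder reaction of a 2-pyrone with an alkyne.

The forecaster reasoned that the delocalization through the ring oxygen and the carbonyl would have to be given up at the diene termini. It expected the alkyne to be a sluggish partner. It thought the oxazole ring would lower the acceptor orbital somewhat and the methyl group would raise the diene orbital slightly. The forecaster reasoned that the new sigma bonds should make the step strongly favourable. It expected the lost ring delocalization and the bicyclic lactone bridge to eat into this gain, and it expected the oxazole ring to give up its conjugation with the triple bond.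

How high the climb stands is the first question to put to the calculation. What follows is electronic energy at ωB97M-V/def2-TZVP on geometries from B3LYP-D3(BJ)/def2-SVP in the gas phase wherever nothing else is named, with each barrier counted from the separated molecules. The calculation finds a barrier in electronic energy above the separated molecules at ωB97M-V/def2-TZVP//B3LYP-D3(BJ)/def2-SVP in the gas phase that comes to 20.6 kcal/mol. As to the height of this climb, the blind forecast of 27.0 kcal/mol for the barrier in electronic energy above the separated molecules at ωB97M-V/def2-TZVP//B3LYP-D3(BJ)/def2-SVP in the gas phase came out 6.4 kcal/mol too high.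

Two partners offer a second zero, the complex that they form. Here the calculation gives a barrier in electronic energy above the complex of the two partners at ωB97M-V/def2-TZVP//B3LYP-D3(BJ)/def2-SVP in the gas phase that comes to 25.8 kcal/mol. Counted from the complex of the two partners the barrier in electronic energy at B3LYP-D3(BJ)/def2-SVP in the gas phase is 7.1 kcal/mol higher than counted from the separated molecules. Keep basis-set superposition in mind: with a double-zeta basis, partners that sit close use each other's basis functions, so the complex and the saddle point both come out a few kcal/mol too low relative to the separated molecules.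

The geometries can now stay fixed while the method changes. In that comparison, with the saddle point and the minima on both sides kept as optimised at B3LYP-D3(BJ)/def2-SVP, the barrier in electronic energy above the separated molecules in the gas phase comes to 16.1 kcal/mol at B3LYP-D3(BJ)/def2-SVP, 18.2 kcal/mol at M06-2X/6-31G(d), 13.7 kcal/mol at PBE0-D3(BJ)/def2-SVP, 23.4 kcal/mol at ωB97X-D/def2-TZVP and 20.6 kcal/mol at ωB97M-V/def2-TZVP. Each shift can be read on its own. Set against B3LYP-D3(BJ)/def2-SVP, M06-2X/6-31G(d)//B3LYP-D3(BJ)/def2-SVP raises the barrier, counted from the separated molecules, by 2.1 kcal/mol, both in electronic energy in the gas phase. Set against B3LYP-D3(BJ)/def2-SVP, PBE0-D3(BJ)/def2-SVP//B3LYP-D3(BJ)/def2-SVP lowers the barrier, counted from the separated molecules, by 2.4 kcal/mol, both in electronic energy in the gas phase. Set against B3LYP-D3(BJ)/def2-SVP, ωB97X-D/def2-TZVP//B3LYP-D3(BJ)/def2-SVP raises the barrier, counted from the separated molecules, by 7.3 kcal/mol, both in electronic energy in the gas phase.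

The step leads on to the bridged adduct. The path closes with a -41.4 kcal/mol reaction energy in electronic energy between the minima at the two ends of the path at ωB97M-V/def2-TZVP//B3LYP-D3(BJ)/def2-SVP in the gas phase. The geometry search itself shows a -37.5 kcal/mol reaction energy in electronic energy between the minima at the two ends of the path at B3LYP-D3(BJ)/def2-SVP in the gas phase. The two sides yield a -46.6 kcal/mol reaction energy in electronic energy between the separate, relaxed molecules of the two sides at ωB97M-V/def2-TZVP//B3LYP-D3(BJ)/def2-SVP in the gas phase. The blind forecast of -30.0 kcal/mol for the reaction energy in electronic energy between the separate, relaxed molecules of the two sides at ωB97M-V/def2-TZVP//B3LYP-D3(BJ)/def2-SVP in the gas phase came out 16.6 kcal/mol too high.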